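The forecaster had the drawn structures, the list of bonds that change, and the name of the method. It had no energy, no distance and no bond order from any calculation.

What do the structures say? The reactant `O=[C:6]1[C:5](=O)[C@H:7](O)[NH:4]1` is a ring of four atoms: N4, C6, C5 and C7. C6 and C5 each carry a carbonyl oxygen, C7 carries a hydroxyl group and a hydrogen, and N4 carries a hydrogen. The products are `O=[C:5]=[CH:7]O` and `O=[C:6]=[NH:4]`. To get there, C6-C5 breaks and C7-N4 breaks. These two bonds lie opposite each other in the ring, so the ring splits into a fragment of C5 and C7 and a fragment of C6 and N4. No bond forms.

Which of the two bonds would give way more readily? The forecaster reasoned that C6-C5 joins two carbonyl carbons and should therefore be an intrinsically weak link. It expected this bond to be stretched past any bonding distance at the saddle point. The forecaster thought that C7-N4 would stay behind, mistakenly taking this bond to be kept short by the conjugation of the nitrogen lone pair with the carbonyl group at C6, which shortens C6-N4 instead. It also reasoned that the hydroxyl group on C7 would help only once the double bond of the ketene was forming. C7-N4 was expected to be only moderately stretched.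

How high would the barrier be? The forecaster argued that the hydroxyl group and the opening of the small ring should take something off the cost. It still expected a costly step, since two sigma bonds would have to break with no help from outside.

Where on the path would the saddle point sit? The forecaster reasoned that one bond would be largely broken and the other only beginning to break, so that the transition state should lie midway.

Now the calculated geometry, one bond at a time. In the optimised reactant the link between the two carbonyl carbons appears as C6-C5 measuring 1.57 Å at the reactant end of the path. The saddle point, where the reacting atoms form a ring of four atoms, has C6-C5 measuring 1.79 Å at the transition state. The forecast of 2.15 Å for C6-C5 is 0.36 Å longer than the calculated value.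

The bond from the hydroxyl-bearing carbon to nitrogen comes next. It starts as C7-N4 measuring 1.46 Å at the reactant end of the path, and the computed saddle point shows C7-N4 measuring 2.44 Å at the transition state. For this distance, the forecast of 1.80 Å for C7-N4 is 0.64 Å shorter than the calculated value.

How much bonding remains at these distances? A word on the measures: the bond orders are of Wiberg's kind, in the IAO basis and the charges are IAO charges, at B3LYP-D3(BJ)/def2-SVP. By these measures, the bond order of C7-N4 at the transition state, 0.10, is smaller than that of C6-C5, 0.53. Expressed as progress, C6-C5 has covered 37% of the way to its product bond order at the transition state, while C7-N4 has covered 90% of the way to its product bond order. Nitrogen is the atom whose charge is worth following: the calculation assigns -0.35 e on N4 at the reactant end of the path and -0.62 e on N4 at the transition state.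

What does the climb cost? For the energies, what follows is electronic energy at ωB97M-V/def2-TZVP on geometries from B3LYP-D3(BJ)/def2-SVP in the gas phase wherever nothing else is named, with each barrier counted from the minimum at the reactant end of the path. The splitting of the ring has a barrier of 62.0 kcal/mol in electronic energy above the minimum at the reactant end of the path at ωB97M-V/def2-TZVP//B3LYP-D3(BJ)/def2-SVP in the gas phase. The blind forecast of 38.0 kcal/mol for the barrier in electronic energy above the minimum at the reactant end of the path at ωB97M-V/def2-TZVP//B3LYP-D3(BJ)/def2-SVP in the gas phase lies 24.0 kcal/mol under the calculated value.

There remains the place of the saddle point on the path. As a whole, the two breaking bonds have made 64% of their change in bond order on average at the transition state. On that question, the blind forecast that the transition state would be central does not hold: this is a late transition state.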